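The trifluoromethyl member: `FC(F)(F)c1c[n:7][c:4]([N:9]=[N+:5]=[N-:1])cn1>>FC(F)(F)c1c[n:7]2[n:1][n:5][n:9][c:4]2cn1`. The hydrogen member: `c1c[n:7][c:4]([N:9]=[N+:5]=[N-:1])cn1>>c1c[n:7]2[n:1][n:5][n:9][c:4]2cn1`.

The pair shown is made of two reactions of a single class: each time, from left to right as drawn, an azide-tetrazole ring closure.

In both reactions the left-hand side is a single molecule, a six-membered ring with two nitrogen atoms, one of them N7, that carries an azide group on the neighbouring ring carbon C4; the chain runs from C4 through N9 and N5 to the terminal N1. The right-hand side of each is a single molecule with the same atoms, in which a five-membered tetrazole ring of N7, N1, N5, N9 and C4 is fused to the six-membered ring through N7 and C4. For both members the new bond is N7-N1, which closes that ring, and no bond is broken as drawn. C4-N9, a single bond on the left-hand side, gains double-bond character as a member of the new ring. The formal charges on N5 and N1 are gone on the right-hand side. The one group changed stands on the ring carbon across the ring from C4: the trifluoromethyl member carries a trifluoromethyl group there, the hydrogen member a hydrogen atom. On each side of both reactions this carbon is two bonds from N7 and three from C4, next to neither.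

The four numbers rest on the structures optimised at B3LYP-D3(BJ)/def2-SVP; one definition serves both members: right-hand side less left-hand side, taken between the reactant and the product, each at its lowest located minimum; lower means more negative or less positive, and a lower member is named only where the two differ by more than 1.0 kcal/mol; neither the kind of energy nor the medium changes: each number is an electronic reaction energy in the gas phase.

At B3LYP-D3(BJ)/def2-SVP the trifluoromethyl member shows a reaction energy of 4.2 kcal/mol, the hydrogen member one of 2.9 kcal/mol; the two differ by 1.3 kcal/mol, with the hydrogen member the lower.

At B3LYP-D3(BJ)/def2-TZVP, 4.0 kcal/mol is computed as the reaction energy of the trifluoromethyl member, 2.7 kcal/mol as that of the hydrogen member; the two differ by 1.3 kcal/mol, with the hydrogen member the lower.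

Subtracting the trifluoromethyl member's reaction energy from the hydrogen member's gives the energy of a formal exchange: the hydrogen member's reaction forwards, the trifluoromethyl member's backwards.

Between B3LYP-D3(BJ)/def2-SVP and B3LYP-D3(BJ)/def2-TZVP the shifts in reaction energy are -0.2 kcal/mol for the trifluoromethyl member, -0.2 kcal/mol for the hydrogen member: the difference stays at -1.3 kcal/mol, the same to the tenth.

For this class the count runs over 447 pairs, which draw on 391 reactions: the median shift of a reaction energy is 0.1 kcal/mol in size, the median change of a difference 0.1 kcal/mol; eight in ten differences change by 0.3 kcal/mol or less; ranking is possible at B3LYP-D3(BJ)/def2-SVP for 162 pairs: at B3LYP-D3(BJ)/def2-TZVP the ranking comes out the same in 153, opposite in none, too close to call in 9; the pairs counted for the class include this pair.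

On a further pair from this class, estimate the difference at B3LYP-D3(BJ)/def2-TZVP by the one at B3LYP-D3(BJ)/def2-SVP; eight times out of ten the two lie within 0.3 kcal/mol; the lower member stays the lower in 153 of 162 pairs that can be ranked; single reaction energies are shifted no more than differences in this class: 0.1 kcal/mol against 0.1 kcal/mol in the median; whether either level is right in itself, these counts do not say.

The rule holds exactly here: the difference is the same to the tenth at both settings; the hydrogen member stays the lower member, at B3LYP-D3(BJ)/def2-SVP and at B3LYP-D3(BJ)/def2-TZVP.

How often such an estimate holds was counted on some computed cases of the class; for further cases it may hold less often.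

On the same geometries the more reliable ωB97M-V/def2-TZVP gives reaction energies of -1.8 kcal/mol for the trifluoromethyl member and -3.0 kcal/mol for the hydrogen member. In electronic energy the step for the hydrogen member is therefore downhill, not uphill.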